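Two bonds have to be broken in `FC(F)(F)[n:7]1[n:8][n:3][c:2](-c2ccccc2)[n:9]1>>FC(F)(F)[N-:7][N+:9]#[C:2]c1ccccc1.[N:8]#[N:3]`: C2-N3 and N7-N8. The drawing makes no bond between atoms that start apart. As drawn, from left to right, this step is a loss of dinitrogen from a 2-substituted tetrazole to a nitrile imine. The reactant `FC(F)(F)[n:7]1[n:8][n:3][c:2](-c2ccccc2)[n:9]1` is a five-membered ring of four nitrogens and one carbon, read round as N7, N8, N3, C2 and N9. It carries no formal charge, and no ring atom bears hydrogen. N7 carries the trifluoromethyl group, and C2, the one ring carbon, carries the phenyl group. C2-N3 joins that carbon to its nitrogen neighbour on one side, and N7-N8 joins the substituted nitrogen to its neighbour. Atoms N8 and N3 stand side by side between these two bonds, and the ring opens on either side of that pair into two fragments. One fragment is `[N:8]#[N:3]`, dinitrogen, made of N8 and N3, with N8-N3 drawn as a triple bond. The other fragment is `FC(F)(F)[N-:7][N+:9]#[C:2]c1ccccc1`, an open three-atom chain running from N7 through N9 to C2, with the trifluoromethyl group at its nitrogen end and the phenyl group at its carbon end. In this chain C2-N9 is drawn as a triple bond. N7 bears a formal negative charge and N9 a formal positive charge, and the chain as a whole is neutral. Barriers are heights above the reactant at its lowest located minimum; the level is B3LYP-D3(BJ)/def2-SVP throughout, and the kind of energy is electronic; a solvent model enters by single points alone, on the geometries optimised in the gas phase. For this step a barrier of 31.1 kcal/mol in the gas phase stands beside one of 31.3 kcal/mol in a conductor-like polarizable continuum model of toluene: a change of +0.2 kcal/mol. In the class as counted, 274 steps, this change of medium moves the barrier by +1.7 kcal/mol in the median; +0.6 kcal/mol to +2.0 kcal/mol covers eight of ten steps; this step belongs to those counted and lies below that span. If a further step of this class is in question, to get the barrier in the conductor-like model of toluene, add 1.7 kcal/mol to the one in the gas phase; the margin that goes with the estimate is 1.1 kcal/mol, the span's greatest distance from the median; the margin speaks of the shift alone and leaves open whether the continuum model is right; the margin of this class is larger than half of its median shift (1.1 kcal/mol against 1.7 kcal/mol): in eight of ten counted steps the barrier shifts the same way, by +0.6 kcal/mol at one end and +2.0 kcal/mol at the other. Carried out on this step, the rule gives 31.1 kcal/mol plus 1.7 kcal/mol, that is 32.8 kcal/mol, while the conductor-like model of toluene gives 31.3 kcal/mol, so that 1.5 kcal/mol lies between the two, outside the margin; with nothing added the gap would be 0.2 kcal/mol: on this step the rule does worse than leaving the barrier as it is.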